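Question: what does the step `C[c:1]1[n:2][n:3][n:6](-c2ccc(-c3cccnc3)cc2)[n:4]1>>C[C:1]#[N+:4][N-:6]c1ccc(-c2cccnc2)cc1.[N:2]#[N:3]` do to its atoms, bond by bond, and where does it stand in its class?

On the left, C1 carries a methyl group and N6 carries a benzene ring; para to N6, that ring bears a pyridine ring, joined through the carbon next but one to the pyridine nitrogen. As drawn, from left to right, this step is a loss of dinitrogen from a 2-substituted tetrazole to a nitrile imine.

The reactant's five-membered ring holds one carbon and four nitrogens, running C1, N2, N3, N6, N4 and back to C1. N6 stands between N3 and N4, and it is the ring nitrogen with a substituent. Two bonds break, C1-N2 and N6-N3, and both belong to the ring, so the ring opens into two molecules. No pair of atoms is newly bonded on the right. N2 and N3 make up the dinitrogen, and N3-N2 is drawn there as a triple bond. The other product, `C[C:1]#[N+:4][N-:6]c1ccc(-c2cccnc2)cc1`, is an open chain in which C1, with its methyl group, is joined to N4 by a triple bond, and N4 is joined to N6, which bears the benzene ring. On the left no atom carries a formal charge; on the right N4 carries a formal plus charge and N6 a formal minus charge.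

Reaction energies are differences between the separate, relaxed molecules of the two sides; the energies are electronic, in the gas phase; one set of geometries, optimised at B3LYP-D3(BJ)/def2-SVP, serves both levels. This step's reaction energy is 17.7 kcal/mol at M06-2X/def2-TZVP and 22.2 kcal/mol at ωB97M-V/def2-TZVP: a shift of +4.5 kcal/mol. In this class, with 274 steps counted, the same change of level shifts the reaction energy by +3.6 kcal/mol in the median, by +3.0 kcal/mol to +5.4 kcal/mol in eight of ten; this step, one of those counted, lies inside that span. Given a further step of the class, its reaction energy at M06-2X/def2-TZVP plus 3.6 kcal/mol stands for the one at ωB97M-V/def2-TZVP, with a margin of 1.8 kcal/mol, as far as that span reaches from the median; the margin is on the shift between the two levels alone, not on how accurate either level is. On this step: 17.7 kcal/mol plus 3.6 kcal/mol gives 21.3 kcal/mol; the value computed at ωB97M-V/def2-TZVP is 22.2 kcal/mol, 0.9 kcal/mol away, inside the margin.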